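Read as drawn, both reactions start from the same molecule, `[CH2:5]=[C:3](Cl)C=O`, whose C3 bears a chlorine atom and a formyl group and is doubly bonded to the methylene end C5. The diene is either `[CH2:2]=[CH:9][C:6](=[CH2:1])C` or `[CH2:2]=[CH:9][C:6](=[CH2:1])S(C)(=O)=O`; both have the chain C1-C6-C9-C2, with C1 and C2 as its methylene ends. The new bonds are C2-C5 and C1-C3, and a ring of six atoms closes. As drawn, C9-C6 rises to a double bond, C2-C9 drops to a single bond, C6-C1 drops to a single bond and C5-C3 drops to a single bond. The one change is the group on C6: a methyl group in one member, a methylsulfonyl group in the other. C6 forms no new bond, and it is joined directly to C1, which does. Both transition states are endo, with the formyl group s-cis to the reacting C5-C3 double bond.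

The forecaster reasoned that the chlorine and the formyl group leave this partner poor in electrons, and that the diene must supply them. It expected the methyl group to act as a mild donor that raises the occupied frontier orbital of the diene. The forecaster argued that the methylsulfonyl group would pull density out of the diene and lower that orbital. It also expected a further penalty from the size of that group next to C1. The forecaster concluded that the methyl member would have the lower barrier and guessed a figure for the gap.

Unless something else is named, an energy here is an electronic energy at ωB97M-V/def2-TZVP on geometries from B3LYP-D3(BJ)/def2-SVP in the gas phase, and a barrier is counted from the separated molecules. The blind forecast that the methyl member would have the lower barrier does not hold: the barrier in electronic energy above the separated molecules at ωB97M-V/def2-TZVP//B3LYP-D3(BJ)/def2-SVP in the gas phase for the methyl member, 15.1 kcal/mol, is higher than that for the methylsulfonyl member, 13.0 kcal/mol. On its size, the blind forecast of 3.0 kcal/mol for the gap by which the methyl member would lie below the other, both barriers taken in electronic energy above the separated molecules at ωB97M-V/def2-TZVP//B3LYP-D3(BJ)/def2-SVP in the gas phase, came out 5.1 kcal/mol too large. Stated as one difference, the barrier in electronic energy above the separated molecules at ωB97M-V/def2-TZVP//B3LYP-D3(BJ)/def2-SVP in the gas phase of the methylsulfonyl member lies 2.1 kcal/mol below that of the methyl member.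

Now each transition state. The group stands on C6, joined to C1. The bond to ask about is then C1-C3, set beside C2-C5 at the other end of the diene. Along these two forming bonds, C2-C5 at the transition state of the methylsulfonyl member, 2.02 Å, is shorter than C1-C3, 2.66 Å, and C2-C5 at the transition state of the methyl member, 2.00 Å, is shorter than C1-C3, 2.67 Å. For the progress of the bonds, the bond orders are of Wiberg's kind, in the IAO basis, at B3LYP-D3(BJ)/def2-SVP. Set side by side, the two members are about the same in the C2-C5 distance, the C1-C3 distance, the mean share of their change in bond order that the two forming bonds have made and the synchronicity, all at the transition state. Within each member, at the transition state of the methylsulfonyl member, C1-C3 is less advanced than C2-C5, and at the transition state of the methyl member, C2-C5 is further along than C1-C3. On the position along the path, the transition state is early in both members.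

The step ends at the cyclic products, `CS(=O)(=O)C1=CCC[C@@](Cl)(C=O)C1` and `CC1=CCC[C@@](Cl)(C=O)C1`. For these two end points, the reaction energy in electronic energy between the separate, relaxed molecules of the two sides at ωB97M-V/def2-TZVP//B3LYP-D3(BJ)/def2-SVP in the gas phase for the methyl member, -49.3 kcal/mol, is higher than that for the methylsulfonyl member, -52.9 kcal/mol. Returning to the barriers, the barrier in electronic energy above the separated molecules at B3LYP-D3(BJ)/def2-SVP in the gas phase for the methyl member, 6.9 kcal/mol, is higher than that for the methylsulfonyl member, 4.6 kcal/mol.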